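`[CH2:3]=[N+:9]=[N-:1].C1C[CH:8]=[C:2](C2OCCO2)C1>>C1C[C@@H:8]2[N:1]=[N:9][CH2:3][C@:2]2(C2OCCO2)C1`

`[CH2:3]=[N+:9]=[N-:1].CC(C)(C)[C:2]1=[CH:8]CCC1>>CC(C)(C)[C@:2]12CCC[C@H:8]1[N:1]=[N:9][CH2:3]2`

One class holds both reactions shown: taken from left to right as drawn, either one is a 1,3-dipolar cycloaddition of a diazo compound to an alkene.

The 1,3-dioxolan-2-yl member and the tert-butyl member have the same diazo compound on the left-hand side: the methylene carbon C3 is doubly bonded to N9, which bears a formal positive charge, and N9 is doubly bonded to N1, which bears a formal negative charge. Beside it stands a cyclopentene whose double bond joins C8, bearing one hydrogen, to C2, bearing the varied group. The right-hand side of each member is a single bicyclic molecule. Two bonds are new there, C3-C2 and N1-C8, and they close a five-membered ring of C2, C3, N9, N1 and C8, fused to the carbocycle along C2-C8. C3-N9 drops to a single bond, and C2-C8 drops to a single bond. The formal charges on N9 and N1 are gone. The changed group is the substituent on C2. In the 1,3-dioxolan-2-yl member it is a five-membered ring with two oxygens, attached through the carbon between them; in the tert-butyl member it is a carbon bearing three methyl groups. On each side this group stands directly on C2, an atom whose bonds change, and next to C8; on the right-hand side it is also next to C3.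

Both reaction energies are defined alike: the difference between the separate, relaxed molecules of the two sides, with the left-hand side subtracted; two reaction energies within 1.0 kcal/mol of each other are too close to call; otherwise the more negative one is named as the lower; at neither level is a structure relaxed again: reactants and products stand as optimised at B3LYP-D3(BJ)/def2-SVP; gas phase and electronic energy are common to the four reaction energies.

Taken at B3LYP/def2-SVP, the reaction energy is -30.8 kcal/mol in the 1,3-dioxolan-2-yl member's case and -23.1 kcal/mol in the tert-butyl member's; the 1,3-dioxolan-2-yl member's reaction energy is the lower of the two, by 7.7 kcal/mol.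

At B3LYP-D3(BJ)/def2-SVP the reaction energy of the 1,3-dioxolan-2-yl member is -38.4 kcal/mol and that of the tert-butyl member -32.5 kcal/mol; the difference comes to 5.9 kcal/mol, and the lower value belongs to the 1,3-dioxolan-2-yl member.

The difference, the tert-butyl member's reaction energy less the 1,3-dioxolan-2-yl member's, is itself a reaction energy: that of a formal exchange, the tert-butyl member's reaction run forwards and the 1,3-dioxolan-2-yl member's run backwards.

The 1,3-dioxolan-2-yl member's reaction energy shifts by -7.6 kcal/mol between B3LYP/def2-SVP and B3LYP-D3(BJ)/def2-SVP; the tert-butyl member's shifts by -9.4 kcal/mol: the difference goes from +7.7 kcal/mol to +5.9 kcal/mol, a change of 1.8 kcal/mol.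

For 134 counted pairs from 154 reactions of the class, one reaction energy shifts by 6.6 kcal/mol and a pair's difference by 0.6 kcal/mol (median sizes); in eight pairs out of ten the difference changes by 1.2 kcal/mol at most; 92 pairs can be ranked at B3LYP/def2-SVP, and at B3LYP-D3(BJ)/def2-SVP the ranking is unchanged in 81, reversed in none and lost, as too close, in 11; this pair is one of the pairs counted for the class.

For one more pair from the class, the difference at B3LYP-D3(BJ)/def2-SVP can be put equal to the one at B3LYP/def2-SVP, a rule that is off by 1.2 kcal/mol or less eight times out of ten; the ranking is kept in 81 of 92 ranked pairs; for a single reaction energy the median shift is 6.6 kcal/mol: at least twice a difference's 0.6 kcal/mol; whether either level is right in itself, these counts do not say.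

Held against that rule, this pair's difference changes by 1.8 kcal/mol, outside the rule's 1.2 kcal/mol; at B3LYP/def2-SVP as at B3LYP-D3(BJ)/def2-SVP, the lower reaction energy belongs to the 1,3-dioxolan-2-yl member.

How often such an estimate holds was counted on some computed cases of the class; for further cases it may hold less often.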